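Two reactions, as drawn: `C[CH:5]=[C:1]=O.COC(=O)OC[CH:7]=[O:8]>>COC(=O)OC[C@@H:7]1[C@@H:5](C)[C:1](=O)[O:8]1` and `O=[C:1]=[CH:5]F.COC(=O)OC[CH:7]=[O:8]>>COC(=O)OC[C@H:7]1[C@H:5](F)[C:1](=O)[O:8]1`.

The two reactions shown share their class: either one, taken from left to right as drawn, is a [2+2] cycloaddition of a ketene with a carbonyl compound to a beta-lactone.

Same in both: the left-hand side holds the aldehyde `COC(=O)OC[CH:7]=[O:8]`, with C7 as its carbonyl carbon and O8 as its carbonyl oxygen, and the right-hand side is one molecule built on a four-membered ring of C1, C5, C7 and O8. Beside the aldehyde stands the ketene: `C[CH:5]=[C:1]=O` in the methyl member, `O=[C:1]=[CH:5]F` in the fluoro member. In each ketene, C1 is the carbon that holds the oxygen and C5 is the end carbon. The right-hand sides are `COC(=O)OC[C@H]1OC(=O)[C@@H]1C` for the methyl member and `COC(=O)OC[C@@H]1OC(=O)[C@H]1F` for the fluoro member.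

Two bonds are new on the right-hand side of both reactions: C5-C7 forms and C1-O8 forms. Two double bonds are gone: C5-C1 drops to a single bond, and C7-O8 drops to a single bond.

The changed group is the methyl group in the methyl member and the fluoro group in the fluoro member. It sits on C5 on both sides, directly on an atom whose bonds change. On the right-hand side, C5 is a ring atom bonded to C1 and C7.

What is compared throughout is the electronic reaction energy at B3LYP-D3(BJ)/def2-SVP; one definition serves both members: right-hand side less left-hand side, taken between the separate, relaxed molecules of the two sides; the four numbers rest on the structures optimised in the gas phase; which member has the lower, that is the more negative, reaction energy is said only for differences above 1.0 kcal/mol. The methyl member's reaction energy in the gas phase amounts to -35.8 kcal/mol, the fluoro member's to -45.6 kcal/mol; the difference comes to 9.8 kcal/mol, and the lower value belongs to the fluoro member. The methyl member has a reaction energy of -34.7 kcal/mol in a conductor-like polarizable continuum model of acetonitrile, the fluoro member one of -44.9 kcal/mol, so that the fluoro member lies 10.2 kcal/mol lower. Subtracting the methyl member's reaction energy from the fluoro member's gives the energy of a formal exchange: the fluoro member's reaction forwards, the methyl member's backwards. The shifts from the gas phase to the conductor-like model of acetonitrile are +1.1 kcal/mol (the methyl member) and +0.7 kcal/mol (the fluoro member); the difference was -9.8 kcal/mol and becomes -10.2 kcal/mol: a change of 0.4 kcal/mol. Within the class (461 counted pairs from 357 reactions), this change of medium shifts a reaction energy by 0.5 kcal/mol and the difference within a pair by 0.3 kcal/mol, median sizes; in eight pairs out of ten the difference changes by at most 0.8 kcal/mol; for the 393 pairs that can be ranked in the gas phase, the ranking in the conductor-like model of acetonitrile is the same in 383, reversed in none and too close to call in 10; this pair was itself counted. For one more pair from the class, take the difference as it stands in the gas phase and use that value in the conductor-like model of acetonitrile: eight pairs out of ten stay within 0.8 kcal/mol; in 383 of the 393 ranked pairs the lower member stays the same; the 0.3 kcal/mol of a difference compares with 0.5 kcal/mol for a reaction energy on its own: larger, though not double; the accuracy of the continuum model is not what these counts test. In this pair the difference changes by 0.4 kcal/mol, within the rule's 0.8 kcal/mol; in the gas phase as in the conductor-like model of acetonitrile, the lower reaction energy belongs to the fluoro member.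

How often such an estimate holds was counted on some computed cases of the class; for further cases it may hold less often.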